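Start with what sits on the reacting atoms in `C/[C:3]([N:8]=[N+:1]=[N-:9])=[N:7]\c1ccc(C2CC2)cc1>>C[c:3]1[n:8][n:1][n:9][n:7]1-c1ccc(C2CC2)cc1`. C3 carries a methyl group, a double bond to N7 and a single bond to N8. Besides that double bond, N7 carries a phenyl ring, and this ring has a cyclopropyl group on the carbon opposite the one bonded to N7. N8 starts the azide chain, which runs N8, N1, N9 with double bonds along it, a formal plus on N1 and a formal minus on N9. None of these five atoms bears a hydrogen.

As drawn, from left to right, this step is an azide-tetrazole ring closure.

Now the step itself, in my own notation. In the reactant the five atoms make an open chain: N7, C3, N8, N1, N9, with N7 at one end and N9 at the other. The two ends are unbonded on the left and bonded on the right: N7-N9 is the new bond. It is the one bond that forms, and no bond is drawn as breaking. The atoms keep their order along the chain, so this one link closes the ring. The product, `C[c:3]1[n:8][n:1][n:9][n:7]1-c1ccc(C2CC2)cc1`, has a five-membered ring of one carbon and four nitrogens. Going around it: C3, N8, N1, N9, N7, back to C3.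

Neighbour count, for later use. N9 starts with one neighbour, N1, and ends with two, N1 and N7. N7 starts with two, C3 and the phenyl carbon, and ends with three, as N9 joins them. C3 keeps the same three neighbours throughout: the methyl carbon, N7 and N8.

The remaining bonds change without any atom changing partners. C3-N8 is drawn single on the left, and in the ring it gains double-bond character. N7-C3, N8-N1 and N1-N9 are drawn double on the left, and on the right they are written as ring bonds with no fixed double bond. The formal plus and minus of the azide chain are gone from the drawn product. The methyl group stays on C3, the phenyl ring stays on N7, and the cyclopropyl group is the same on both sides. Every bond change sits within the five chain atoms.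

Counted from the minimum at the reactant end of the path, the energies are electronic, at B3LYP-D3(BJ)/def2-SVP in the gas phase; how far a bond has come is measured by the share made of its change in Wiberg bond order from end to end of the path. 13.8 kcal/mol up to the saddle point, -12.6 kcal/mol from end to end of the path. The saddle point has N7-N9 at 2.18 Å (bond order 0.32). 24%: so far the forming bond has come at the saddle point; over 382 steps of the class, computed alike, the median is 36%, and the middle eight tenths run from 23% to 39%: this step lies at the lower edge of that span, within a point of its end. Cut in two at their median reaction energy, +0.9 kcal/mol, these steps part so: the half with the lower reaction energies has its saddle points at a median of 25%, the other half at 38%: in this class the bonds have come less far at the saddle points of the steps with the lower reaction energies; this step is of the half with the lower reaction energies. Beside two other classes computed alike, from the most downhill on, each with its median reaction energy and the median of how far the bonds have come at its saddle points: an intramolecular Diels-Alder reaction, 166 steps: -36.3 kcal/mol, 35%; a [2+2] cycloaddition of a ketene with a carbonyl compound to a beta-lactone, 342 steps: -30.7 kcal/mol, 34%; this step's class, 382 steps: +0.9 kcal/mol, 36%. In this step's class the bonds have come within 13 points of the class's median in eight of ten or more of the steps: so much to allow for on a next step of the class; less far the lower that next step's reaction energy. At the more reliable ωB97M-V/def2-TZVP the median reaction energy for this step's class would be about -5 kcal/mol in place of +0.9 kcal/mol, so over half of the steps counted for it are downhill, not uphill.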